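The forecaster reasoned from the structures and the list of changing bonds alone, and it reasoned with no number of the calculation in view. The step as drawn is `C[CH:6]([CH3:3])[S@@+:7](C)[CH-:9]c1ccoc1>>C[CH:6]=[CH2:3].C[S:7][CH2:9]c1ccoc1`. The step drawn here, read from left to right, is an alpha',beta elimination of a free sulfonium ylide over five centres, the ylide carbon taking the beta hydrogen, giving an alkene and a sulfide. In the reactant `C[CH:6]([CH3:3])[S@@+:7](C)[CH-:9]c1ccoc1`, S7 carries the positive formal charge and is bonded to a methyl group, to C6 of the isopropyl group and to C9, the negatively charged carbon that bears the furan ring. H3 sits on C3, one of the two methyl carbons of the isopropyl group. In the drawing H3-C9 forms, H3-C3 breaks and C6-S7 breaks. The products are the alkene `C=CC` and the sulfide `CSCc1ccoc1`.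

The forecaster pictured C9 as an internal base pulling H3 off C3 through a five-membered cyclic arrangement. The forecaster reasoned that the furan ring would spread the negative charge on C9 and temper its basicity, and that a less basic carbon would have to pull harder on H3. That extra pull was expected to raise the barrier. H3 should sit between the two carbons, closer to C3 than to C9, with both distances stretched. The forecaster reasoned that a zwitterion going to two neutral molecules should run strongly downhill, and that such a step should pull the transition state toward the reactant side. Even so, the forecaster judged the transition state central because the five-membered arrangement would force reorganization before the collapse to products.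

Energies come next. The setting, unless another is named: electronic energy with zero-point energy, ωB97M-V/def2-TZVP//B3LYP-D3(BJ)/def2-SVP, the gas phase, with a barrier measured from the reactant at its lowest located minimum. The energy balance of the whole step comes to a -24.5 kcal/mol reaction energy at ωB97M-V/def2-TZVP//B3LYP-D3(BJ)/def2-SVP in the gas phase, in electronic energy with zero-point energy, between the separate, relaxed molecules of the two sides. In the calculation the reactant faces a barrier of 20.3 kcal/mol at ωB97M-V/def2-TZVP//B3LYP-D3(BJ)/def2-SVP in the gas phase, in electronic energy with zero-point energy, above the reactant at its lowest located minimum. The blind forecast of 24.0 kcal/mol for the barrier in electronic energy with zero-point energy above the reactant at its lowest located minimum at ωB97M-V/def2-TZVP//B3LYP-D3(BJ)/def2-SVP in the gas phase was 3.7 kcal/mol too high.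

The geometry of the saddle point is the next question. The optimised structure has a single imaginary frequency of 449i cm-1. The bond that forms at C9 stands at an H3-C9 distance of 1.69 Å at the transition state, and the path ends with an H3-C9 distance of 1.10 Å at the product end of the path. The blind forecast of 1.42 Å for H3-C9 at the transition state was 0.27 Å too short. On the side of C3, the path opens with an H3-C3 distance of 1.10 Å at the reactant end of the path, and the saddle point has an H3-C3 distance of 1.22 Å at the transition state. The forecast of 1.33 Å for H3-C3 was 0.11 Å too long. The bond to sulfur opens with a C6-S7 distance of 1.93 Å at the reactant end of the path, and the saddle point has a C6-S7 distance of 2.45 Å at the transition state.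

What moves in the imaginary mode can be read from its composition. Of the stretching of the three forming and breaking bonds in the imaginary mode, H3-C9 makes up 75%. Of the stretching of the three forming and breaking bonds in the imaginary mode, C6-S7 makes up 6%.

Electronic structure gives a second view of the same point. By bond order is meant the Wiberg bond order in the IAO basis, by charge the IAO charge, at B3LYP-D3(BJ)/def2-SVP. The computed structure carries an H3-C9 bond order of 0.25 at the transition state, an H3-C3 bond order of 0.68 and a C6-S7 bond order of 0.36. Alongside these stands a C3-C6 bond order of 1.26. Sulfur carries 0.71 e on S7 at the reactant end of the path, and then 0.40 e on S7 at the transition state. The ylide carbon carries -0.60 e on C9 at the reactant end of the path, and then -0.43 e on C9 at the transition state.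

How far each bond has come remains to be said. Along the path the bonds change in one stage, with a synchronicity of 0.77 at the transition state. H3-C9 has covered 26% of the way to its product bond order at the transition state. H3-C3 has covered 28% of the way to its product bond order. C6-S7 has covered 52% of the way to its product bond order. On average the three forming and breaking bonds stand at 36% of their change in bond order. The blind forecast that the transition state would be central does not hold: this is an early transition state.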